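`CC(=O)[CH:7]=[N+:4]=[N-:6].CS/[CH:8]=[CH:2]/C`

Which atoms join up in this step, and what does each molecule turn into?

Take the groups on the reacting atoms as drawn: an acetyl group and a hydrogen on C7, a methylthio group and a hydrogen on C8, a methyl group and a hydrogen on C2, in `CC(=O)[CH:7]=[N+:4]=[N-:6].CS/[CH:8]=[CH:2]/C>>CS[C@@H:8]1[C@H:7](C(C)=O)[N:4]=[N:6][C@H:2]1C`. The step drawn here, read from left to right, is a 1,3-dipolar cycloaddition of a diazo compound to an alkene.

The left side holds two molecules. The diazo compound `CC(=O)[CH:7]=[N+:4]=[N-:6]` is a ketone whose C7 is doubly bonded to N4, and N4 is doubly bonded to the terminal N6; N4 bears a formal positive charge and N6 a formal negative one. The alkene `C/[CH:2]=[CH:8]/SC` has its double bond between C8 and C2, with its two groups trans across it. The right side holds one molecule, `CS[C@H:8]1[C@H:2](C)[N:6]=[N:4][C@H:7]1C(C)=O`, a ring of five atoms running C7, N4, N6, C2, C8, with a double bond between N4 and N6 and no formal charges. Two bonds are new there: C7-C8 forms between the diazo carbon and the sulfur-bearing alkene carbon, and N6-C2 forms between the terminal nitrogen and the methyl-bearing alkene carbon. C7-N4 drops to a single bond, and C8-C2 drops to a single bond. C7, C8 and C2 are all stereocentres in the drawn product.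

Reaction energies are differences between the separate, relaxed molecules of the two sides; only the level of the energy changes: the geometries are those of B3LYP-D3(BJ)/def2-SVP; all energies are electronic energies in the gas phase. The reaction energy of this step is -24.2 kcal/mol at M06-2X/def2-TZVP, -29.0 kcal/mol at ωB97M-V/def2-TZVP; the shift is -4.8 kcal/mol. In this class, with 719 steps counted, the median shift is -4.3 kcal/mol and eight of ten fall between -4.9 kcal/mol and -3.6 kcal/mol; among those counted, this step lies inside that span. For a further step in this class, the reaction energy at ωB97M-V/def2-TZVP is estimated as the one at M06-2X/def2-TZVP less 4.3 kcal/mol, give or take 0.7 kcal/mol, as far as that span reaches from the median; such a margin covers the move from one level to the other and says nothing of the error left at the second. For this step the rule yields -24.2 kcal/mol less 4.3 kcal/mol, that is -28.5 kcal/mol; at ωB97M-V/def2-TZVP the calculation gives -29.0 kcal/mol, a gap of 0.5 kcal/mol, inside the margin.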